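The forecaster's first thought concerned the spacing of the reacting sites in the two molecules of this drawing: `Clc1cc(ccc1Cl)Cn1cccc(c1=O)[C@:4](OC)([NH+:1]1CCCC1)[O-:2].[nH:11]1[c:10](cccc1)=[O:3]>>C1[N:1]([C@:4](OC)([OH:2])c2cccn(Cc3cc(c(cc3)Cl)Cl)c2=O)CCC1.c1cc[n:11][c:10]([OH:3])c1`. The forecaster judged that the two reacting sites of the pyridone would lie at about the right spacing for O2 and N1 of the substrate. The drawing shows a proton relay via 2-pyridone which converts a zwitterionic tetrahedral adduct into the neutral form.

The drawing can be read atom by atom. In the substrate, C4 bears a methoxy group, O2 with a formal negative charge, N1 with a formal positive charge, and a pyridone ring whose nitrogen carries a dichlorobenzyl group. N1 also bears H1 and sits in a saturated ring. In the pyridone, N11 bears H11, and C10 carries O3 as a carbonyl oxygen. In the products O2 bears the former H11, O3 bears the former H1, and the formal charges on O2 and N1 are gone; the pyridone has become a hydroxypyridine, with N11 bare of hydrogen. Two bonds form, O2-H11 and H1-O3, and two break, N1-H1 and N11-H11.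

The forecaster reasoned that two strong contacts would hold the pyridone against the substrate. It expected the heavy atoms to be pre-organised, so that little reorganisation would be needed. It judged that the barrier would arise mainly from the electronic ridge between the two contact forms. The forecaster thought that O2 would be the strongest base present. It reasoned that the charge on O2 would drive the event and that H11 would move well in front of H1. As the pyridone became anion-like, O3 should gain basicity and should pull H1 off N1. The forecaster assumed an early saddle point, and it reasoned that H1 should be only moderately displaced there. N1-H1 should be stretched at that point, while the H1-O3 contact should be long.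

The calculation can now speak to these questions, and its terms come before its energies. The measure is gas-phase electronic energy, from the path's first minimum, if nothing else is said; at the reactant end the molecules form one complex. The source of structures and energies is OrbMol v2, which is a neural network potential.

What energy separates the two sides? This step carries a 0.6 kcal/mol reaction energy from the first minimum to the last, the products staying together as one complex. And what height does it reach? For the saddle point the calculation returns a barrier that comes to 6.3 kcal/mol. The blind guess of 3.0 kcal/mol for the barrier lay 3.3 kcal/mol too low. The path was followed from one starting conformer.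

The geometry comes next, beginning with H11 between its two heavy atoms. For N11-H11 the optimised structures have an N11-H11 length of 1.06 Å in the path's first minimum and an N11-H11 distance of 1.28 Å in the transition state. For O2-H11 they have O2-H11 at 1.20 Å at the saddle point and an O2-H11 distance of 0.99 Å at the path's end.

How far have the bonds around the reacting atoms changed? The bond orders are of Wiberg's kind, computed with GFN2-xTB. At H11 the structure has a bond order of 0.44 for O2-H11 at the saddle and a bond order of 0.44 for N11-H11. At H1 it has a bond order of 0.75 for N1-H1 and a bond order of 0.14 for H1-O3. Around C4 stand a bond order of 1.14 for C4-O2 and a bond order of 0.79 for C4-N1. On the pyridone side stands a bond order of 1.42 for O3-C10.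

The distances around H1 remain. On the nitrogen side the geometries show N1-H1 of length 1.04 Å at the reactant end and an N1-H1 distance of 1.07 Å at the saddle. The forecast of 1.15 Å for N1-H1 proved 0.08 Å too long. On the side of O3 they show an H1-O3 distance of 1.00 Å at the product end of the path and an H1-O3 distance of 1.58 Å at the saddle. The guess of 1.45 Å for H1-O3 lay 0.13 Å too short. The potential imitates ωB97M-V in def2-TZVPD. A shift fitted to DFT on steps of this kind lowered the energy of the saddle point by three tenths of a kcal/mol.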